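I start with the drawing: `C[C@H:3]([CH2:7]CCC#N)[N+:6](C)(C)[O-:8]>>C/[CH:3]=[CH:7]\CCC#N.C[N:6](C)[OH:8]`. C3 carries a methyl group, a hydrogen and N6. N6 carries two methyl groups and O8. N6 has a formal plus charge and O8 a formal minus charge. C7 sits next to C3 and holds H7. A chain from C7 ends in the cyano group. Now I list the changes. H7-O8 forms. H7-C7 breaks. C3-N6 breaks. C7-C3 rises to a double bond.

As drawn, from left to right, this step is a Cope elimination.

What would the structures lead me to expect? The forecaster pictured one concerted motion through a cyclic arrangement of C3, C7, H7, O8 and N6. It reasoned that the charge separation would be relieved along the way. It concluded that this relief would keep the barrier in check. The methyl group on C3 should help the forming double bond a little. The cyano group was thought to be too remote to matter much. For the reaction energy, the forecaster judged the exchange of bonds to be roughly balanced. It reasoned that losing the dative nitrogen-oxygen character would count against the products. It expected the cis alkene to count against them too. The products would then end up above the reactant.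

Now I need energies. Unless the sentence names something else, read every energy as electronic energy at ωB97M-V/def2-TZVP on geometries from B3LYP-D3(BJ)/def2-SVP in the gas phase and every barrier as measured from the reactant at its lowest located minimum.

I begin with the bare saddle point, and the calculation places it at a 27.1 kcal/mol barrier at ωB97M-V/def2-TZVP//B3LYP-D3(BJ)/def2-SVP in the gas phase, in electronic energy, above the reactant at its lowest located minimum. The blind forecast of 27.0 kcal/mol for the barrier in electronic energy above the reactant at its lowest located minimum at ωB97M-V/def2-TZVP//B3LYP-D3(BJ)/def2-SVP in the gas phase lies 0.1 kcal/mol under the calculated value and counts as a hit.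

I go on to the next kind of energy. Zero-point energy brings me to a 23.2 kcal/mol barrier at ωB97M-V/def2-TZVP//B3LYP-D3(BJ)/def2-SVP in the gas phase, in electronic energy with zero-point energy, above the reactant at its lowest located minimum. Enthalpy comes next, and I write down a 23.0 kcal/mol barrier at ωB97M-V/def2-TZVP//B3LYP-D3(BJ)/def2-SVP in the gas phase, in enthalpy, above the reactant at its lowest located minimum.

The free energy of activation is the gap in free energy between the saddle point and the starting state, the quantity that rate theory uses.

I take the harmonic count first and get a 24.2 kcal/mol barrier at ωB97M-V/def2-TZVP//B3LYP-D3(BJ)/def2-SVP in the gas phase, in free energy (harmonic, 1 atm), above the reactant at its lowest located minimum. The treatment of low modes is my next switch. It gives a 23.6 kcal/mol barrier at ωB97M-V/def2-TZVP//B3LYP-D3(BJ)/def2-SVP in the gas phase, in free energy (low modes after Grimme, 1 atm), above the reactant at its lowest located minimum. The standard state is the last switch. The harmonic count now reads as a 24.2 kcal/mol barrier at ωB97M-V/def2-TZVP//B3LYP-D3(BJ)/def2-SVP in the gas phase, in free energy (harmonic, 1 M), above the reactant at its lowest located minimum. The count with the treated low modes stands at a 23.6 kcal/mol barrier at ωB97M-V/def2-TZVP//B3LYP-D3(BJ)/def2-SVP in the gas phase, in free energy (low modes after Grimme, 1 M), above the reactant at its lowest located minimum.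

Where does the count start? So far I have used one zero. The path has a starting point of its own, and from there I find a 23.5 kcal/mol barrier at ωB97M-V/def2-TZVP//B3LYP-D3(BJ)/def2-SVP in the gas phase, in electronic energy, above the minimum at the reactant end of the path.

Last, I ask where the step leads. I note a -5.1 kcal/mol reaction energy at B3LYP-D3(BJ)/def2-SVP in the gas phase, in electronic energy, between the minima at the two ends of the path. I record a -2.5 kcal/mol reaction energy at ωB97M-V/def2-TZVP//B3LYP-D3(BJ)/def2-SVP in the gas phase, in electronic energy, between the minima at the two ends of the path. The calculation has a 6.7 kcal/mol reaction energy at ωB97M-V/def2-TZVP//B3LYP-D3(BJ)/def2-SVP in the gas phase, in electronic energy, between the separate, relaxed molecules of the two sides. The blind forecast of 6.0 kcal/mol for the reaction energy in electronic energy between the separate, relaxed molecules of the two sides at ωB97M-V/def2-TZVP//B3LYP-D3(BJ)/def2-SVP in the gas phase lies 0.7 kcal/mol under the calculated value and counts as a hit.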